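Which bonds have to be made and broken in `CC(C)(c1ccccc1F)[C:2]#[CH:4].Cl[B:7](Cl)[Cl:3]>>CC(C)(c1ccccc1F)/[C:2](=[CH:4]/[B:7](Cl)Cl)[Cl:3]`? You have to make two, C4-B7 and C2-Cl3, and you have to break one, B7-Cl3. The step drawn here, read from left to right, is a haloboration of an alkyne, boron and the halogen adding to one side over four centres.

Take the molecules one at a time. What is the partner on the left? It is a terminal alkyne. C4 is the end carbon and carries one hydrogen, while C2 is joined to C4 by the triple bond and to a carbon bearing two methyl groups by a single bond. That same carbon also carries a benzene ring, and you find a fluorine on the ring carbon next to the point of attachment. And the second partner? It is boron trichloride, with B7 bonded to three chlorine atoms, one of which is Cl3.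

What do you find on the right? There is one molecule, an alkene with a chlorine at one end and a boron at the other. Which atom has changed partner? Cl3 passes from B7 to C2. C4-C2 is a double bond in this product. C2 carries Cl3 and the carbon with the two methyl groups, and C4 carries its hydrogen and B7. B7 now has two chlorine atoms and C4 as its neighbours. How does the drawing arrange the double bond? B7 and the carbon bearing the two methyl groups stand on opposite sides of it.

The geometries come from B3LYP-D3(BJ)/def2-SVP and stay the same at both levels; a reaction energy is the difference between the separate, relaxed molecules of the two sides; all energies are electronic energies in the gas phase. From B3LYP-D3(BJ)/def2-SVP to ωB97M-V/def2-TZVP this step's reaction energy goes from -23.4 kcal/mol to -19.4 kcal/mol; the shift is +4.0 kcal/mol. In this class, with 62 steps counted, the same change of level shifts the reaction energy by +3.8 kcal/mol in the median, by +2.6 kcal/mol to +4.3 kcal/mol in eight of ten; this step, one of those counted, lies inside that span. As to a further step of the class, its reaction energy at B3LYP-D3(BJ)/def2-SVP plus 3.8 kcal/mol stands for the one at ωB97M-V/def2-TZVP, give or take 1.2 kcal/mol (how far the span above reaches from its median); the margin tells how well the one level can stand in for the other in this class, not how accurate either is. This step by the rule: -23.4 kcal/mol plus 3.8 kcal/mol comes to -19.6 kcal/mol; the value computed at ωB97M-V/def2-TZVP is -19.4 kcal/mol, 0.2 kcal/mol away, inside the margin.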